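`C[C@H:1]1[S:3][CH:7]=[C:2]1Cl`

A methyl group sits on the stereocentre C1 and a chlorine on its ring neighbour C2 in `C[C@H:1]1[S:3][CH:7]=[C:2]1Cl>>C/[CH:1]=[C:2](\Cl)[CH:7]=[S:3]`. As drawn, from left to right, this step is a four-electron ring opening of a 2H-thiete. The reactant is a four-membered ring of C1, S3, C7 and C2, with sulfur as its one heteroatom and a double bond between C7 and C2. C1 also carries a hydrogen and is joined to S3 by a single bond; C7 carries one hydrogen and lies between S3 and C2. The ring opens at S3-C1, which breaks. C7-C2 drops to a single bond. C2-C1 rises to a double bond, and so does S3-C7. The product is an open-chain thioaldehyde: S3 now bears a double bond to C7 alone, and the new double bond at C1 is drawn with the methyl group cis to the chlorine on C2. Electronic energies in the gas phase, barriers from the reactant at its lowest located minimum; both levels on geometries from B3LYP-D3(BJ)/def2-SVP. +0.1 kcal/mol: by so much this step's barrier moves from B3LYP-D3(BJ)/def2-SVP, 22.1 kcal/mol, to B3LYP-D3(BJ)/def2-TZVP, 22.2 kcal/mol. For that change the class's median is 0.0 kcal/mol over 106 steps computed alike; eight of ten lie between -0.3 kcal/mol and +0.6 kcal/mol; this step lies inside that span. The class's median move, 0.0 kcal/mol, is slight, and the allowance is what counts; take what B3LYP-D3(BJ)/def2-SVP gives for the barrier of a next step computed alike, add the class's median, and the result estimates the B3LYP-D3(BJ)/def2-TZVP barrier within an allowance of 0.6 kcal/mol: in the class itself that held for eight of ten or more of the steps. With nothing added this step's barriers at B3LYP-D3(BJ)/def2-SVP and at B3LYP-D3(BJ)/def2-TZVP lie 0.1 kcal/mol apart; the sum comes to 22.1 kcal/mol with the median, 0.1 kcal/mol away: within the allowance. This step is itself among the 106 steps counted.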